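`CC(=O)/[CH:4]=[N+:1](/C)[O-:6].O=C1OC[CH:8]=[CH:9]1`

Two bonds have to be made, C4-C8 and O6-C9, and the step as drawn is `CC(=O)/[CH:4]=[N+:1](/C)[O-:6].O=C1OC[CH:8]=[CH:9]1>>CC(=O)[C@@H:4]1[N:1](C)[O:6][C@H:9]2C(=O)OC[C@@H:8]12`. What has to be given up? Nothing is drawn as broken outright: C4-N1 drops to a single bond, and C8-C9 drops to a single bond. As drawn, from left to right, this step is a 1,3-dipolar cycloaddition of a nitrone to an alkene.

What can be read off the drawing alone? C4 carries a carbonyl group, and N1 carries a methyl group as well as O6. C8 and C9 belong to a five-membered ring that holds an ester group. In the product, C4, N1, O6, C9 and C8 are joined in a new five-membered ring, and the ester's ring shares C8 and C9 with it.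

What is known of the saddle point itself? There the reacting atoms form a ring of five atoms; its shape is endo, and s-trans at the carbonyl group on C4. Where does that structure come from? The saddle point and the minima on both sides were optimised at B3LYP-D3(BJ)/def2-SVP, and every other level here is a single point on those geometries.

Three questions stay open. How high is the barrier? How much energy separates the two sides? How far do these numbers differ from level to level?

The setting, unless another is named: electronic energy, B3LYP-D3(BJ)/def2-SVP, the gas phase, with a barrier measured from the separated molecules. The calculation finds a barrier of 9.2 kcal/mol in electronic energy above the separated molecules at B3LYP-D3(BJ)/def2-SVP in the gas phase. Across the whole step stands a reaction energy of -21.8 kcal/mol in electronic energy between the separate, relaxed molecules of the two sides at B3LYP-D3(BJ)/def2-SVP in the gas phase.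

What does a single point at B3LYP-D3(BJ)/def2-TZVP give for those structures? For the saddle point, the answer is a barrier of 15.3 kcal/mol in electronic energy above the separated molecules at B3LYP-D3(BJ)/def2-TZVP//B3LYP-D3(BJ)/def2-SVP in the gas phase. For the two sides, it is a reaction energy of -14.3 kcal/mol in electronic energy between the separate, relaxed molecules of the two sides at B3LYP-D3(BJ)/def2-TZVP//B3LYP-D3(BJ)/def2-SVP in the gas phase. How large is the shift in the barrier? In electronic energy in the gas phase, the change from B3LYP-D3(BJ)/def2-SVP to B3LYP-D3(BJ)/def2-TZVP//B3LYP-D3(BJ)/def2-SVP raises the barrier, counted from the separated molecules, by 6.1 kcal/mol.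

One level remains to be asked, PBE0-D3(BJ)/def2-TZVP. Its single points yield a barrier of 12.8 kcal/mol in electronic energy above the separated molecules at PBE0-D3(BJ)/def2-TZVP//B3LYP-D3(BJ)/def2-SVP in the gas phase. The two sides stand at a reaction energy of -22.9 kcal/mol in electronic energy between the separate, relaxed molecules of the two sides at PBE0-D3(BJ)/def2-TZVP//B3LYP-D3(BJ)/def2-SVP in the gas phase. And the shift against the level of the geometries? In electronic energy in the gas phase, the change from B3LYP-D3(BJ)/def2-SVP to PBE0-D3(BJ)/def2-TZVP//B3LYP-D3(BJ)/def2-SVP raises the barrier, counted from the separated molecules, by 3.6 kcal/mol.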